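How high is the barrier of the step `C[C:3]1=[C:10](C=O)[C@@H:7]2[CH:11]=[CH:8][C@H:4]1[C:2](=O)[O:1]2>>O=[C:2]=[O:1].C[c:3]1[cH:4][cH:8][cH:11][cH:7][c:10]1C=O`, and what does its transition state look like?

The forecaster reasoned that the lactone bridge would leave as carbon dioxide and that the ring left behind would become a benzene ring. As drawn, from left to right, this step is a retro-Diels-Alder loss of carbon dioxide from the bicyclic adduct of a 2-pyrone and an alkyne.

In the drawing, the reactant `C[C:3]1=[C:10](C=O)[C@@H:7]2[CH:11]=[CH:8][C@H:4]1[C:2](=O)[O:1]2` has a six-membered carbocycle made of C3, C10, C7, C11, C8 and C4. C3 bears the methyl group and C10 bears the aldehyde group, and these two atoms share a drawn double bond. A second drawn double bond joins C8 and C11. The bridge runs from C4 through the carbonyl carbon C2 and the oxygen O1 to C7, so C4 and C7 are the two bridgeheads. Two bonds break, C4-C2 and C7-O1. The bridge leaves as carbon dioxide, `O=C=O`, and the carbocycle ends as the substituted benzene `Cc1ccccc1C=O`.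

The forecaster judged the driving force to be very large, since the step would trade two bonds to the bridge for a benzene ring and a stable linear molecule. A step that favourable should have a transition state resembling the reactant, with both breaking bonds only moderately stretched. The forecaster expected C4-C2 to be stretched more than C7-O1 at the saddle point. It reasoned, mistakenly, that carbon-carbon bonds in this kind of step would lengthen more than carbon-oxygen bonds, since these would retain some dative interaction; in such losses of carbon dioxide it is often the carbon-oxygen bond that lengthens more. For the barrier, the forecaster assumed that modest heating would be enough for this loss of carbon dioxide, and it reasoned that the entropy gained on fragmentation would lower the barrier somewhat.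

Now to the height of the climb. The level is ωB97M-V/def2-TZVP//B3LYP-D3(BJ)/def2-SVP in the gas phase and the energies are given in free energy (low modes after Grimme, 1 atm), unless something else is named; a barrier is counted from the minimum at the reactant end of the path. For the barrier itself, with the saddle point and the minima on both sides kept as optimised at B3LYP-D3(BJ)/def2-SVP, the barrier in free energy (low modes after Grimme, 1 atm) above the minimum at the reactant end of the path in the gas phase comes to 12.3 kcal/mol at B3LYP-D3(BJ)/def2-SVP, 11.9 kcal/mol at B3LYP/6-31G(d), 18.1 kcal/mol at M06-2X/6-31G(d), 17.5 kcal/mol at ωB97X-D/def2-SVP and 16.7 kcal/mol at ωB97M-V/def2-TZVP. The blind forecast of 27.0 kcal/mol for the barrier in free energy (low modes after Grimme, 1 atm) above the minimum at the reactant end of the path at ωB97M-V/def2-TZVP//B3LYP-D3(BJ)/def2-SVP in the gas phase was 10.3 kcal/mol too high.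

The step as a whole has a reaction energy of -49.8 kcal/mol in free energy (low modes after Grimme, 1 atm) between the minima at the two ends of the path at ωB97M-V/def2-TZVP//B3LYP-D3(BJ)/def2-SVP in the gas phase. The path runs in one stage.

Next comes the geometry, bond by bond. The link from the bridgehead to the carbonyl carbon starts from a C4-C2 distance of 1.55 Å at the reactant end of the path, and the saddle point shows a C4-C2 distance of 1.76 Å at the transition state. The forecast of 2.25 Å for C4-C2 was 0.49 Å too long.

The oxygen end of the bridge shows a C7-O1 distance of 1.47 Å at the reactant end of the path and then a C7-O1 distance of 1.92 Å at the transition state. As to this second bond, the forecast of 2.05 Å for C7-O1 was 0.13 Å too long, which counts as a hit. The guess that C4-C2 would be stretched more than C7-O1 did not hold.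

Bond orders and charges come next. Charges are IAO charges and bond orders are Wiberg bond orders in the IAO basis, at B3LYP-D3(BJ)/def2-SVP. The two breaking bonds stand at a bond order of 0.63 for C4-C2 at the transition state and a bond order of 0.45 for C7-O1. Inside the bridge, the calculation has a bond order of 1.41 for O1-C2. The two drawn double bonds of the ring show a bond order of 1.72 for C8-C11 and a bond order of 1.52 for C3-C10. Around C4 the ring has a bond order of 1.10 for C4-C8 and a bond order of 1.10 for C4-C3. Around C7 it has a bond order of 1.17 for C11-C7 and a bond order of 1.15 for C7-C10.

The oxygen of the bridge carries -0.33 e on O1 at the reactant end of the path and then -0.39 e on O1 at the transition state. The carbonyl carbon carries 0.52 e on C2 at the reactant end of the path and then 0.53 e on C2 at the transition state.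

How far has each bond come? C4-C2 stands at 30% of its change in bond order, and C7-O1 stands at 49% of its change in bond order. C7-O1 is further along than C4-C2 at the transition state. On average the two breaking bonds stand at 39% of their change in bond order at the transition state. For the place of the saddle point on the path, the blind forecast that the transition state would be early holds: this is an early transition state.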